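How does this step run, and what does it cost: `CN(C)C(=O)[C:8]1=[CH:7][CH2:5][S:6](=O)(=O)[C:2]1(C)C>>CN(C)C(=O)[C:8]([CH:7]=[CH2:5])=[C:2](C)C.O=[S:6]=O`?

Start with the bonds. C5-S6 and C2-S6 break, and S6 departs with its two oxygens. No new bond to a fresh partner is needed: the atoms that stay behind rearrange their links. C5-C7 rises to a double bond, C8-C2 rises to a double bond, and C7-C8 drops to a single bond. As drawn, from left to right, this step is a cheletropic loss of sulfur dioxide from a 3-sulfolene to a diene.

Now look at the neighbours. The ring as drawn has five members. C2 carries two methyl groups, C5 carries only hydrogens, C7 carries one hydrogen, and the dimethylamide group stands on C8. The two carbons bound to S6 therefore differ in what they bear. Does that difference show in the two breaking bonds? How long are they at the top of the path, and how far has each come? Where does charge move? How high is the top, and where does the step end?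

Take the lengths. The optimised reactant has C5-S6 at 1.84 Å at the reactant end of the path and C2-S6 at 1.87 Å. The saddle point has a single imaginary frequency of 275i cm-1, and C5-S6 at the transition state, 2.44 Å, is longer than C2-S6, 2.32 Å.

Next, the bond orders. Charges are IAO charges and bond orders are Wiberg bond orders in the IAO basis, at B3LYP-D3(BJ)/def2-SVP. The bond order of C5-S6 at the transition state, 0.28, and that of C2-S6, 0.33, are about the same. In terms of progress, C5-S6 has made 63% of its change in bond order at the transition state, and C2-S6 has made 57% of its change in bond order. Along the carbon chain, the transition state shows C5-C7 with a bond order of 1.43, C8-C2 with a bond order of 1.28 and C7-C8 with a bond order of 1.45. The saddle point is central. Along the path the bonds change in one stage.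

What about charge? For sulfur, the calculation places a charge of 1.88 e on S6 at the reactant end of the path beside a charge of 1.46 e on S6 at the transition state. At the end bearing the methyl groups, the values are a charge of -0.12 e on C2 at the reactant end of the path beside a charge of 0.02 e on C2 at the transition state. At the methylene end, they are a charge of -0.44 e on C5 at the reactant end of the path beside a charge of -0.31 e on C5 at the transition state.

Now the cost. Unless something else is named, an energy here is an electronic energy at ωB97M-V/def2-TZVP on geometries from B3LYP-D3(BJ)/def2-SVP in the gas phase and a barrier is counted from the reactant at its lowest located minimum. The climb to the saddle point is a barrier that comes to 37.8 kcal/mol in electronic energy above the reactant at its lowest located minimum at ωB97M-V/def2-TZVP//B3LYP-D3(BJ)/def2-SVP in the gas phase. For the two products, the calculation finds a reaction energy that comes to 19.4 kcal/mol in electronic energy between the separate, relaxed molecules of the two sides at ωB97M-V/def2-TZVP//B3LYP-D3(BJ)/def2-SVP in the gas phase.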